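`CO[C:7]1=[CH:4][C@@H:6](C2CC2)[C:5]1=O>>CO[C:7](/[CH:4]=[CH:6]/C1CC1)=[C:5]=O`

`CO[C:7]1=[CH:4][C@@H:6](F)[C:5]1=O>>CO[C:7](/[CH:4]=[CH:6]/F)=[C:5]=O`

One class holds both reactions shown: taken from left to right as drawn, either one is an electrocyclic ring opening of a cyclobutenone to a vinylketene.

The single change between the two: C6 carries a cyclopropyl group in the cyclopropyl member and a fluorine atom in the fluoro member. On the left-hand side, each reaction has a cyclobutenone, a four-membered carbon ring with a ketone and with a methoxy group on the ring alkene. Around that ring, C5 is the carbonyl carbon, C7 bears the methoxy group, C4 is the other alkene carbon, and C6 sits between C4 and C5. On the right-hand side, each reaction has a vinylketene, and the four-membered ring is gone. Its open chain runs from the carbonyl oxygen through C5 and C7, which still bears the methoxy group, to C4 and then C6. The bond changes are the same in both members. C5-C6 breaks. C5-C7 rises to a double bond. C4-C6 rises to a double bond. C7-C4 drops to a single bond. No pair of atoms unbonded on the left-hand side is bonded on the right-hand side. The varied group stands directly on C6, an atom whose bonds change, on both sides: on the left, C6 is the ring carbon bonded to C5 and C4; on the right, it is the chain end, double-bonded to C4.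

One definition serves both members: right-hand side less left-hand side, taken between the reactant and the product, each at its lowest located minimum; which member has the lower, that is the more negative, reaction energy is said only for differences above 1.0 kcal/mol; the four reaction energies are computed at B3LYP-D3(BJ)/def2-SVP for the gas phase; reactants and products keep the structures optimised at B3LYP-D3(BJ)/def2-SVP, where their harmonic frequencies are computed as well; each free energy is that of ideal gases at 1 atm and 298.15 K.

In electronic energy the cyclopropyl member shows a reaction energy of 8.7 kcal/mol, the fluoro member one of 11.1 kcal/mol; the two differ by 2.4 kcal/mol, with the cyclopropyl member the lower.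

Taken in free energy, the reaction energy is 6.0 kcal/mol in the cyclopropyl member's case and 8.5 kcal/mol in the fluoro member's: a difference of 2.5 kcal/mol, and the cyclopropyl member lies lower.

The difference, the fluoro member's reaction energy less the cyclopropyl member's, is itself a reaction energy: that of a formal exchange, the fluoro member's reaction run forwards and the cyclopropyl member's run backwards.

As the kind of energy changes, the cyclopropyl member's reaction energy shifts by -2.7 kcal/mol, the fluoro member's by -2.6 kcal/mol; with its sign, the difference is +2.4 kcal/mol before and +2.5 kcal/mol after the change, 0.1 kcal/mol apart.

For 275 pairs from 256 reactions of the class, signs aside, the median is 2.0 kcal/mol for a reaction energy's shift and 0.5 kcal/mol for a difference's change, and 1.0 kcal/mol bounds the change in eight pairs out of ten; ranking is possible in electronic energy for 198 pairs: in free energy the ranking comes out the same in 188, opposite in none, too close to call in 10; this pair is part of that count.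

Looking ahead to the next pair of this class, estimate the difference in free energy by the one in electronic energy; eight times out of ten the two lie within 1.0 kcal/mol; in 188 of the 198 ranked pairs the lower member stays the same; one reaction energy alone shifts by 2.0 kcal/mol in the median, at least double the 0.5 kcal/mol of a difference; agreement between the two settings is counted; the accuracy of the harmonic treatment is a separate matter.

Carried over unchanged, this pair's difference would be off by 0.1 kcal/mol, within the 1.0 kcal/mol allowed; and the cyclopropyl member keeps the lower reaction energy from electronic energy to free energy.

How often such an estimate holds was counted on some computed cases of the class; for further cases it may hold less often.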